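`NN[C@@H:5]1[CH2:1][C@@H:3]1N`

Problem. A cyclopropane that carries a hydrazino group on C5 and an amino group on C3 opens to an open-chain alkene: `NN[C@@H:5]1[CH2:1][C@@H:3]1N>>NN[C:5](=[CH2:1])[CH2:3]N`. How high is the barrier of this step, and is the transition state early or late? On the convention of the answer: unless something else is named, an energy here is an electronic energy at B3LYP-D3/TZVP in the gas phase, and a barrier is counted from the reactant as the data set optimised it on its own. The RGD1 data set reports no path followed from this saddle point at a DFT level; it assigned the saddle point to this reaction with a trained classifier; the energies, at B3LYP-D3/TZVP, are the set's own, and the bond orders and charges are ours, at B3LYP-D3(BJ)/def2-SVP on the set's geometries. The data set lists this step in the opposite direction: the side told here as the reactant is the one that it lists as the product, and the barrier told here is counted from the data set's own energies of the saddle point and of that side.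

Solution. Read the reactant `NN[C@@H:5]1[CH2:1][C@@H:3]1N` as drawn. C5, C1 and C3 make up the three-membered ring. C5 holds the hydrazino group and the hydrogen H5, C1 is the plain methylene carbon, and C3 holds the amino group. In the product `NN[C:5](=[CH2:1])[CH2:3]N` the ring is gone. C1 is a terminal methylene carbon, doubly bonded to C5, and the former H5 stands on C3, which is now a methylene carbon between C5 and the amino group.

Setting the two drawings side by side gives the list of changes. The ring bond C3-C1 breaks. The bond C5-H5 breaks, and C3-H5 forms, so the hydrogen goes from one ring carbon to its neighbour. C5-C1 rises to a double bond. The bond from C5 to C3 is single on both sides. The reacting atoms C5, H5, C3 and C1 form a ring of four atoms at the transition state.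

Three questions are open. What does the saddle point look like? How far has each bond changed there? How high does it stand?

For the shape, the calculation gives C5-H5 at 1.21 Å and C3-C1 at 2.51 Å and C3-H5 at 1.63 Å at the transition state.

A word on the measures used next: charges are IAO charges and bond orders are Wiberg bond orders in the IAO basis, at B3LYP-D3(BJ)/def2-SVP on the data set's geometries. On the ring bond and the hydrogen's old bond, the calculation finds that the bond order of C5-H5 at the transition state, 0.61, is larger than that of C3-C1, 0.31. For the other two bonds it gives a C3-H5 bond order of 0.23 at the transition state and a C5-C1 bond order of 1.29.

How far has each bond come, as a share of its own change between reactant and product? For the ring bond, C3-C1 has made 61% of its change in bond order. For the two bonds to the hydrogen, C5-H5 has made 33% of its change in bond order, and C3-H5 has made 24% of its change in bond order. How does the ring bond compare with each of them? The calculation says that at the transition state, C5-H5 is less advanced than C3-C1, and that at the transition state, C3-C1 is further along than C3-H5. Over the set, on average the three forming and breaking bonds stand at 40% of their change in bond order at the transition state. On the position of the saddle point between the two sides, the calculation says that the transition state is early.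

Where does the charge lie when the ring bond is this open? The calculation puts a charge of -0.58 e on C1 at the transition state and a charge of 0.00 e on C3.

Now the height. The calculation gives a barrier in electronic energy at B3LYP-D3/TZVP in the gas phase (above the reactant as the data set optimised it on its own) that comes to 57.6 kcal/mol. What does the step return once the alkene is made? The calculation gives a reaction energy in electronic energy at B3LYP-D3/TZVP in the gas phase (between the molecules of the two sides, each as the data set optimised it on its own) that comes to -11.4 kcal/mol. For the way back, from the alkene to the ring, it gives a reverse barrier of 69.0 kcal/mol in electronic energy at B3LYP-D3/TZVP in the gas phase (above the product as the data set optimised it on its own).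

In short: a barrier of 57.6 kcal/mol in electronic energy at B3LYP-D3/TZVP in the gas phase (above the reactant as the data set optimised it on its own); an early transition state.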